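The cyclobutyl member is `C/[N:4]=[CH:3]/[C:6](C1CCC1)=[C:7](C)[CH3:9]>>C[NH:4]/[CH:3]=[C:6](/C1CCC1)[C:7](C)=[CH2:9]` and the phenoxy member is `C/[N:4]=[CH:3]/[C:6](Oc1ccccc1)=[C:7](C)[CH3:9]>>C[NH:4]/[CH:3]=[C:6](/Oc1ccccc1)[C:7](C)=[CH2:9]`.

The two reactions drawn here belong to one class: read from left to right, each is a [1,5] sigmatropic shift of hydrogen from a methyl group, cis to the imine carbon and facing the lone pair of nitrogen, to the nitrogen of a 1-azadiene, giving a dienamine.

In both reactions the same chain of five heavy atoms reacts: N4, C3, C6, C7 and C9. Each reactant is an imine: N4 carries a methyl group and is double-bonded to C3, and C3 is joined by a single bond to C6, which is double-bonded to C7. C7 carries two methyl groups; the carbon of one of them is C9, which bears H9. One bond forms, H9-N4, and one breaks, H9-C9. C9-C7 rises to a double bond and C6-C3 rises to a double bond, while C7-C6 drops to a single bond and C3-N4 drops to a single bond. The one group that is changed sits on C6: the cyclobutyl member has a four-membered carbon ring joined to C6 through one ring carbon, and the phenoxy member has on C6 an oxygen atom that bears a phenyl ring. C6 stands between C3 and C7, two bonds from N4 and two bonds from C9, the atoms that gain and lose H9. Each product has H9 and a methyl group on N4, a double bond between C3 and C6, and a terminal methylene group at C9, double-bonded to C7.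

Which barrier is the lower is said only for gaps over 1.0 kcal/mol; the geometries come from the gas phase for both media; the numbers compared are electronic energies at B3LYP-D3(BJ)/def2-SVP; both members' barriers are counted from the reactant at its lowest located minimum.

In the gas phase one finds a barrier of 23.8 kcal/mol for the cyclobutyl member and of 27.2 kcal/mol for the phenoxy member; the gap is 3.4 kcal/mol, and the lower barrier is the cyclobutyl member's.

The barriers in a conductor-like polarizable continuum model of acetonitrile are 24.0 kcal/mol for the cyclobutyl member and 27.4 kcal/mol for the phenoxy member: the two lie 3.4 kcal/mol apart, and the cyclobutyl member has the lower barrier.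

From the gas phase to the conductor-like model of acetonitrile the cyclobutyl member's barrier moves by +0.2 kcal/mol and the phenoxy member's by +0.2 kcal/mol; the gap, the phenoxy member's barrier less the cyclobutyl member's, stays at +3.4 kcal/mol: unchanged to the tenth.

For the 163 pairs counted in this class, which 135 reactions make up, 0.5 kcal/mol is the median size of a barrier's move and 0.4 kcal/mol that of a gap's; eight of ten gaps move by 1.0 kcal/mol or less; the order that is called in the gas phase, in 91 pairs, stands in the conductor-like model of acetonitrile in 85, is turned round in none and is too close to call in 6; this pair is among those counted.

As for a further pair of this class, carry the gap over from the gas phase to the conductor-like model of acetonitrile unchanged and allow 1.0 kcal/mol, which covers eight cases of ten; against a gap's 0.4 kcal/mol, a barrier's own median move is 0.5 kcal/mol: more, but not twice as much; what is counted is what the change of medium does to a pair's gap, not the error of the continuum model.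

Here the gap moves by 0.0 kcal/mol, which is within the allowance of 1.0 kcal/mol; the pair's order holds: the cyclobutyl member has the lower barrier in the gas phase and in the conductor-like model of acetonitrile.

How often such an estimate holds was counted on some computed cases of the class; for further cases it may hold less often.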